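`CCC[C:3]1=[CH:5][CH2:2][CH2:1]1>>CCC[C:3]([CH:5]=[CH2:2])=[CH2:1]`

`N#Cc1cccc([C:3]2=[CH:5][CH2:2][CH2:1]2)c1>>N#Cc1cccc([C:3]([CH:5]=[CH2:2])=[CH2:1])c1`

One class holds both reactions shown: taken from left to right as drawn, either one is an electrocyclic ring opening of a cyclobutene.

The single change between the two structures is the group on C3: a propyl chain in the propyl member, a 3-cyanophenyl ring in the 3-cyanophenyl member. On the left-hand side of either reaction stands the substituted cyclobutene, a ring of four carbons. Walk round it and you meet C3, C5, C2 and C1, with the ring double bond between C3 and C5. On the right-hand side stands an open-chain diene. Its chain runs C1, C3, C5, C2, with C1 and C2 as the two methylene ends. In both members, C2-C1 breaks, which opens the ring. C2-C5 rises to a double bond, C3-C1 rises to a double bond, and C5-C3 drops to a single bond. The group sits directly on C3, an atom whose bonds change, on the left-hand side and the right-hand side alike. The propyl chain is tied to C3 through its end carbon. The 3-cyanophenyl ring is tied to C3 through a ring carbon. The cyano group stands further off: one ring carbon lies between that carbon and the carbon bearing it.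

For both members the reaction energy is taken between the reactant and the product, each at its lowest located minimum, right-hand side less left-hand side; two reaction energies within 1.0 kcal/mol of each other are too close to call; otherwise the more negative one is named as the lower; the same structures, those optimised in the gas phase, are used in both media; the reaction energies compared are electronic ones, from the single level B3LYP-D3(BJ)/def2-SVP.

The reaction energies in the gas phase are -9.0 kcal/mol (the propyl member) and -5.9 kcal/mol (the 3-cyanophenyl member): the propyl member is lower in reaction energy by 3.1 kcal/mol.

In a conductor-like polarizable continuum model of toluene the propyl member shows a reaction energy of -9.5 kcal/mol, the 3-cyanophenyl member one of -6.1 kcal/mol: the propyl member is lower in reaction energy by 3.4 kcal/mol.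

The 3-cyanophenyl member's reaction energy less the propyl member's equals the energy of an exchange on paper, in which the 3-cyanophenyl member's reaction runs forwards and the propyl member's backwards.

As the medium changes, the propyl member's reaction energy shifts by -0.5 kcal/mol, the 3-cyanophenyl member's by -0.2 kcal/mol: the difference goes from +3.1 kcal/mol to +3.4 kcal/mol, a change of 0.3 kcal/mol.

For 177 counted pairs from 120 reactions of the class, a pair's difference changes by a median of 0.2 kcal/mol, against 0.4 kcal/mol for a reaction energy alone, both as sizes; in eight pairs out of ten the change is 0.4 kcal/mol or less; of 114 pairs with a lower member in the gas phase, that member is still the lower in the conductor-like model of toluene in 108, the other one in none, and the call is too close in 6; this pair was itself counted for the class.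

If a further pair from the class is to be judged, estimate the difference in the conductor-like model of toluene by the one in the gas phase; eight times out of ten the two lie within 0.4 kcal/mol; of the 114 ranked pairs the ranking survives in 108; a difference changes by 0.2 kcal/mol in the median, a reaction energy on its own shifts by 0.4 kcal/mol: at least twice as much; agreement between the two settings is counted; the accuracy of the continuum model is a separate matter.

This pair: a change of 0.3 kcal/mol in the difference, within the 0.4 kcal/mol that covers eight pairs in ten; and the propyl member keeps the lower reaction energy from the gas phase to the conductor-like model of toluene.

How often such an estimate holds was counted on some computed cases of the class; for further cases it may hold less often.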